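`C[N:6](O)[C@:1]1(N)C[C:4](=O)[O:7]1`

A: N6-C1 breaks in the opening step; it ties the nitrogen that carries a methyl and a hydroxyl group to a ring carbon of `CN(O)[C@]1(N)CC(=O)O1`. With labels the molecule is `C[N:6](O)[C@@:1]1(N)[O:7][C:4](=[O:8])[CH2:5]1`.
B: Let me read the drawing before you go on. The ring is four-membered. Its atoms are C1, O7, C4 and C5. C1 bears N6 and an amino group, and C4 bears the carbonyl oxygen O8. C5 is a methylene group. What is N6 bonded to in the product?
A: To C4. In step 1 N6-C4 forms and N6-C1 and C4-O7 break. That gives `CN(O)C(=O)CC(N)=O`, with labels `C[N:6](O)[C:4](=[O:8])[CH2:5][C:1](N)=[O:7]`.
B: So the ring has opened and one molecule remains. In the product C5 is a methylene group between two carbonyl carbons. One of them is C4, bonded to N6 and to O8. The other is C1, which holds the amino group and O7. C1-O7 rises to a double bond. What does the saddle point look like?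
A: The reacting atoms N6, C1, O7 and C4 form a ring of four atoms there. The optimised structure has N6-C1 at 1.61 Å and C4-O7 at 2.01 Å and N6-C4 at 1.93 Å at the saddle point of step 1.
B: Lengths are one measure. How far has each bond come by its bond order?
A: A word on the measure: the bond orders are of Wiberg's kind, in the IAO basis and the charges are IAO charges, at B3LYP-D3(BJ)/def2-SVP on the data set's geometries. By it the calculation finds N6-C1 with a bond order of 0.72 at the saddle point of step 1, C4-O7 with a bond order of 0.34 and N6-C4 with a bond order of 0.42. Beside them stands C1-O7 with a bond order of 1.13.
B: How high does that saddle point lie, and on what footing are the energies given?
A: The footing comes before any number. The energies are electronic energies, without zero-point or thermal corrections; the level is B3LYP-D3/TZVP, the medium the gas phase; a barrier counts from the side before its step, each molecule optimised on its own. Energies: the RGD1 data set's own, at B3LYP-D3/TZVP; bond orders and charges: ours, at B3LYP-D3(BJ)/def2-SVP on its geometries; the set tied each saddle point to its reaction by a trained classifier and reports no path followed from any of them at a DFT level. The data set lists step 1 in the opposite direction: there the side told here as the reactant is listed as the product, and the barrier told here is counted from the data set's own energies of the saddle point and of that side. With that said, the ring opening has a barrier of 47.3 kcal/mol for step 1.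
B: And the two sides against each other?
A: The calculation gives a reaction energy of -31.5 kcal/mol for step 1. For the way back there is a reverse barrier of 78.8 kcal/mol for step 1.
B: On to the open chain. You mean to keep the labels; what are they worth beyond one step?
A: That needs saying in full. The labels are carried from one step into the next, so that an atom has one label throughout. Where a molecule has several like atoms, which of them gets the label is our convention, no finding.
B: Good. In the open-chain molecule N6 is bonded to C4, and C5 stands between C4 and C1. Which bonds change now?
A: In step 2 N6-C1 forms and C5-C1 and N6-C4 break. The products are `C=C=O` and `CN(O)C(N)=O`, with labels `[O:8]=[C:4]=[CH2:5]` and `C[N:6](O)[C:1](N)=[O:7]`.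
B: Two molecules, then. One is made of the methylene carbon C5, C4 and O8, and C5-C4 rises to a double bond. The other has C1 as a carbonyl carbon between N6 and the amino group, and N6 carries its methyl and hydroxyl groups. Is there a ring at this saddle point too?
A: The four atoms whose drawn bonds change in the second step form a ring: N6, C1, C5 and C4. O8 stands outside it. The geometry has N6-C1 at 1.85 Å and C5-C1 at 2.11 Å and N6-C4 at 1.53 Å at the saddle point of step 2.
B: And the bond orders of those three?
A: Computed there are N6-C1 with a bond order of 0.45, C5-C1 with a bond order of 0.38 and N6-C4 with a bond order of 0.81. The bonds of C4 to C5 and to O8 appear as C5-C4 with a bond order of 1.28 and C4-O8 with a bond order of 1.68.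
B: What does the fragmentation cost?
A: It has a barrier of 66.0 kcal/mol for step 2. Alongside comes a reaction energy of 33.4 kcal/mol for step 2. The back reaction has a reverse barrier of 32.5 kcal/mol for step 2.
B: What has changed between the first drawing and the last?
A: Here is the tally. From the first structure to the last, by the labels: C4-O7 and C5-C1 were there at the start and are not at the end; N6-C4 forms and breaks again on the way; N6-C1 breaks and forms again on the way.
B: Does the data set hold any other saddle point between these sides?
A: That stays a question.
B: Then may the two profiles be laid on one scale at all?
A: With a caution. The data set computed each step by itself, as a separate entry. Laying them end to end is our doing: one entry's product is the next entry's reactant, and its energies in the two entries agree within 0.05 kcal/mol. Nothing in the numbers says that a molecule would take this road. On one scale we find the product of step 1 lying 31.5 kcal/mol below the starting molecule.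
B: Take the two barriers side by side.
A: The largest barrier, 66.0 kcal/mol, is step 2's, and no rise to a later saddle point is larger: judged by electronic energy, step 2 is the slowest step of this chain. The highest point of this chain, the saddle point of step 1, does not belong to its slowest step: the largest barrier is step 2's.
B: And the largest rise?
A: The largest rise of this chain, 66.0 kcal/mol, runs from the product of step 1 to the saddle point of step 2.
B: Now the heights on the common scale: the last side, the top, and the second saddle point.
A: The end of this chain lies 1.9 kcal/mol above the starting molecule. The highest point of this chain is the saddle point of step 1, 47.3 kcal/mol above the starting molecule. The saddle point of step 2 lies 34.5 kcal/mol above the starting molecule: the product of step 1 lies 31.5 kcal/mol below the starting molecule, and step 2's barrier of 66.0 kcal/mol comes on top of that.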